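Question: for the step `N/[N:7]=[N:9]/[C:2](=O)[OH:6]>>N[N:7]([N:9]=[C:2]=O)[OH:6]`, which bonds change, and how does the barrier move when the geometries are kept and the level of theory is changed?

Answer. Two bonds are exchanged outright. N7-O6 forms, and O6-C2 breaks. The hydroxyl group of the reactant `N/[N:7]=[N:9]/[C:2](=O)[OH:6]` sits on the carbonyl carbon C2, and in the product `N[N:7]([OH:6])[N:9]=[C:2]=O` it sits on the nitrogen N7. Between these two atoms lies N9, joined to both. The drawn structures show what happens along that bridge: N7-N9 drops to a single bond, and N9-C2 rises to a double bond. C2 keeps its carbonyl oxygen throughout and ends with two double bonds, one to that oxygen and one to N9. The amino group on N7 takes no part in the exchange.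

The hydroxyl oxygen O6 therefore passes from C2 to N7 across one atom. At the saddle point the reacting atoms O6, C2, N9 and N7 form a ring of four atoms.

The saddle point and the minima on both sides of it were optimised at B3LYP-D3(BJ)/def2-SVP in the gas phase, and the remaining levels are single points on those geometries. How high is the barrier at the level of the geometries? How large is the reaction energy? By how much does each number move when the functional and the basis set are changed?

A convention comes before the energies: unless something else is named, an energy here is an electronic energy at B3LYP-D3(BJ)/def2-SVP in the gas phase, and a barrier is counted from the minimum at the reactant end of the path. For the climb to the four-membered ring the calculation gives a 64.0 kcal/mol barrier in electronic energy above the minimum at the reactant end of the path at B3LYP-D3(BJ)/def2-SVP in the gas phase. For the passage from one minimum to the other it gives a reaction energy of 51.9 kcal/mol in electronic energy between the minima at the two ends of the path at B3LYP-D3(BJ)/def2-SVP in the gas phase.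

The nearest relative by name is the same functional and basis set with the dispersion term left off. Here going from B3LYP-D3(BJ)/def2-SVP to B3LYP/def2-SVP//B3LYP-D3(BJ)/def2-SVP, in electronic energy in the gas phase, moves the barrier, counted from the minimum at the reactant end of the path, by 0.6 kcal/mol, which counts as about the same. The calculation then gives a reaction energy of 52.1 kcal/mol in electronic energy between the minima at the two ends of the path at B3LYP/def2-SVP//B3LYP-D3(BJ)/def2-SVP in the gas phase.

Next comes another functional with another basis set. For this pair, going from B3LYP-D3(BJ)/def2-SVP to M06-2X/def2-TZVP//B3LYP-D3(BJ)/def2-SVP, in electronic energy in the gas phase, raises the barrier, counted from the minimum at the reactant end of the path, by 6.2 kcal/mol. The accompanying result is a reaction energy of 51.4 kcal/mol in electronic energy between the minima at the two ends of the path at M06-2X/def2-TZVP//B3LYP-D3(BJ)/def2-SVP in the gas phase.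

The third single point keeps that basis set and changes the functional once again. In this case going from B3LYP-D3(BJ)/def2-SVP to ωB97M-V/def2-TZVP//B3LYP-D3(BJ)/def2-SVP, in electronic energy in the gas phase, raises the barrier, counted from the minimum at the reactant end of the path, by 2.2 kcal/mol. Between the two minima the calculation gives a reaction energy of 51.2 kcal/mol in electronic energy between the minima at the two ends of the path at ωB97M-V/def2-TZVP//B3LYP-D3(BJ)/def2-SVP in the gas phase.

Set side by side for the same hydroxyl shift, on the geometries optimised at B3LYP-D3(BJ)/def2-SVP, the saddle point's and those of the minima on both sides, the barrier in electronic energy above the minimum at the reactant end of the path in the gas phase comes to 64.6 kcal/mol at B3LYP/def2-SVP, 70.2 kcal/mol at M06-2X/def2-TZVP, 66.2 kcal/mol at ωB97M-V/def2-TZVP and 64.0 kcal/mol at B3LYP-D3(BJ)/def2-SVP.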